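`C[N-:1][N+:3]#[C:4]C(F)(F)F.CC(C)N(C)[C:5]#[N:9]`

Two bonds have to be made in this step, C4-N9 and N1-C5, and nothing has to be broken outright: N3-N1, C4-N3 and N9-C5 all remain as links of the new ring. The reaction as drawn is `C[N-:1][N+:3]#[C:4]C(F)(F)F.CC(C)N(C)[C:5]#[N:9]>>CC(C)N(C)[c:5]1[n:1](C)[n:3][c:4](C(F)(F)F)[n:9]1`. As drawn, from left to right, this step is a 1,3-dipolar cycloaddition of a nitrile imine to a cyano group.

Consider the left-hand partner, `C[N-:1][N+:3]#[C:4]C(F)(F)F`. Its reacting chain runs through three atoms: N1, which carries a methyl group and the formal negative charge; N3, which carries the formal positive charge; and C4, which is triply bonded to N3 and bears the trifluoromethyl group. The right-hand partner, `CC(C)N(C)[C:5]#[N:9]`, offers the cyano group, with C5 triply bonded to N9 and attached to an amine nitrogen that holds a methyl group and an isopropyl group. In the product, `CC(C)N(C)[c:5]1[n:9][c:4](C(F)(F)F)[n:3][n:1]1C`, the atoms N1, N3, C4, N9 and C5 make up a five-membered ring. N1 keeps its methyl group, C4 keeps the trifluoromethyl group and C5 keeps the amino substituent, while N3 and N9 are the two ring atoms that carry no substituent. The two ends of the chain, N1 and C4, are the atoms that gain a new partner, and both partners lie in the cyano group: N9 for C4, C5 for N1. What the calculation can speak to here is the course of this one step along its path.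

For what comes next, energies are given in electronic energy at B3LYP-D3(BJ)/def2-SVP in the gas phase and a barrier is counted from the complex of the two partners, unless something else is named. Bond orders are Wiberg bond orders in the IAO basis and charges are IAO charges. The pairs to read along the path are C4 with N9 and N1 with C5. 2% into the stretch of the path in which the bonds change, the electronic energy at B3LYP-D3(BJ)/def2-SVP in the gas phase stands at 6.1 kcal/mol above the complex of the two partners; C4-N9 is 2.25 Å long (bond order 0.14), N1-C5 is 2.98 Å long (0.03).

Where does the transition state lie? The transition state lies at 15% of the stretch of the path in which the bonds change. The calculation gives a barrier that comes to 8.6 kcal/mol in electronic energy above the complex of the two partners at B3LYP-D3(BJ)/def2-SVP in the gas phase. Beside it stands a barrier that comes to 9.6 kcal/mol in electronic energy above the complex of the two partners at ωB97M-V/def2-TZVP//B3LYP-D3(BJ)/def2-SVP in the gas phase.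

Which of C4-N9 and N1-C5 has come further at that saddle point? At the transition state, N1-C5 is less advanced than C4-N9. How far have the two forming bonds come there? The two forming bonds have made 16% of their change in bond order at the transition state, on average: by that measure (under 40% early, over 60% late) it is early; where it lies on the way, in per cent of the stretch, is another measure.

Do C4-N9 and N1-C5 change together or one after the other? Along the path N1-C5 lags behind C4-N9. C4-N9 has made half of its change by 25% of the stretch of the path in which the bonds change; N1-C5 has made half of its change by 78% of that stretch. The path runs in two stages through a single transition state, with no minimum between them.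

The atoms to watch next are N1 and C5, with C4 and N9 beside them. 50% into the stretch of the path in which the bonds change, the electronic energy at B3LYP-D3(BJ)/def2-SVP in the gas phase stands at 11.1 kcal/mol below the complex of the two partners; C4-N9 is 1.38 Å long (bond order 1.12), N1-C5 is 2.46 Å long (0.23). From the point at 50% of that stretch the energy has 67.9 kcal/mol yet to fall to the minimum at the product end of the path. For the step as a whole, the calculation finds a -79.0 kcal/mol reaction energy in electronic energy between the minima at the two ends of the path at B3LYP-D3(BJ)/def2-SVP in the gas phase.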